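`C[C:5](C)=[CH2:1].C=[C:7]1N(C)[C:8]1=O`

Two bonds have to be made, C5-C7 and C1-C8, and one bond, C8-C7, has to be broken. In the alkene `C[C:5](C)=[CH2:1]` the atom C5 bears two methyl groups and C1 is the methylene end. In the second molecule, `C=[C:7]1N(C)[C:8]1=O`, C7 and C8 share a three-membered ring with the methylated nitrogen; C7 carries a methylene group outside that ring and C8 is the carbonyl carbon. The alkene carbons enter between C7 and C8, so the small ring is opened and the five-membered ring of `C=[C:7]1N(C)[C:8](=O)[CH2:1][C:5]1(C)C` results, with the quaternary C5 beside C7 and the methylene C1 beside C8. C5-C1 drops to a single bond. At the saddle point the reacting atoms C1, C5, C7 and C8 form a ring of four atoms.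

How high is the barrier of this step, and how far does the number depend on the level at which it is evaluated? What part of it is the dispersion term? A convention is needed for the energies: the level is B3LYP-D3(BJ)/def2-SVP in the gas phase and the energies are given in electronic energy, unless something else is named; a barrier is counted from the separated molecules. The saddle point and the minima on both sides were optimised at that level, and each other level is a single point on these structures.

The shifts are told ahead of the barriers. As for the dispersion term, at B3LYP-D3(BJ)/def2-SVP, in electronic energy, the D3(BJ) dispersion term lowers the barrier, counted from the separated molecules, by 8.2 kcal/mol. For the remaining level, going from B3LYP-D3(BJ)/def2-SVP to M06-2X/def2-TZVP//B3LYP-D3(BJ)/def2-SVP, in electronic energy in the gas phase, raises the barrier, counted from the separated molecules, by 2.5 kcal/mol.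

The barriers themselves come next. The geometry's own level yields a barrier of 34.8 kcal/mol in electronic energy above the separated molecules at B3LYP-D3(BJ)/def2-SVP in the gas phase. With the dispersion term left out, the calculation finds a barrier of 43.0 kcal/mol in electronic energy above the separated molecules at B3LYP/def2-SVP//B3LYP-D3(BJ)/def2-SVP in the gas phase. The single points with the other functional and basis set give a barrier of 37.3 kcal/mol in electronic energy above the separated molecules at M06-2X/def2-TZVP//B3LYP-D3(BJ)/def2-SVP in the gas phase.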